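`CC(C)(c1ccccc1F)[C:5]#[CH:6].C[S:3][OH:4]`

At C5 of the alkyne stands one carbon that bears two methyl groups and an ortho-fluorophenyl ring; C6, at the open end of the triple bond, bears one hydrogen. S3 of the sulfenic acid bears a methyl group and O4, and O4 bears H4. The reaction as drawn is `CC(C)(c1ccccc1F)[C:5]#[CH:6].C[S:3][OH:4]>>CC(C)(c1ccccc1F)/[CH:5]=[CH:6]/[S@@:3](C)=[O:4]`. The step drawn here, read from left to right, is a syn addition of a sulfenic acid to an alkyne over five centres, giving the vinyl sulfoxide.

What stands on each side? The left side holds two molecules: the alkyne, with its C5-C6 triple bond, and the sulfenic acid, with one oxygen on sulfur through a single bond. The right side holds one molecule, the vinyl sulfoxide, in which S3 carries the methyl group, O4 and C6.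

Which bonds are new and which are gone? C5-H4 forms and C6-S3 forms, while O4-H4 breaks. H4 passes from O4 to C5. C5-C6 is drawn triple on the left and double on the right. The sulfur-oxygen bond is drawn single on the left and double on the right.

What sits at the reacting atoms in the product? C5 bears the former H4 and the carbon with the two methyl groups and the ring; C6 bears S3 and its own hydrogen. S3 and H4 are drawn on the same side of C5-C6, and the ring-bearing carbon on C5 stands across from S3. S3 is drawn with a defined configuration.

Each reaction energy is taken between the separate, relaxed molecules of the two sides; electronic energies in the gas phase are used throughout; both levels are run on one set of geometries, from B3LYP-D3(BJ)/def2-SVP.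

This step's reaction energy reads -26.2 kcal/mol at B3LYP-D3(BJ)/def2-SVP and -32.5 kcal/mol at B3LYP-D3(BJ)/def2-TZVP: the reaction energy shifts by -6.3 kcal/mol.

For this class (289 counted steps), the same change of level shifts the reaction energy by -5.9 kcal/mol in the median, by -6.6 kcal/mol to -4.5 kcal/mol in eight of ten; this step is among those counted and lies inside that span.

For a further step in this class, take 5.9 kcal/mol off its reaction energy at B3LYP-D3(BJ)/def2-SVP to estimate the one at B3LYP-D3(BJ)/def2-TZVP, give or take 1.4 kcal/mol, as far as that span reaches from the median; the margin is on the shift between the two levels alone, not on how accurate either level is.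

Worked on this step, -26.2 kcal/mol less 5.9 kcal/mol makes -32.1 kcal/mol; the value computed at B3LYP-D3(BJ)/def2-TZVP is -32.5 kcal/mol, 0.4 kcal/mol away, inside the margin.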